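`CC[C:5]1=[CH:6][CH2:7][C:8](=[O:2])[C@@H:3]1C`

The carbonyl carbon C8 of the five-membered ring is bonded to two ring neighbours: C7, a methylene group, and C3, which carries a methyl group and one hydrogen. C3 is also bonded to C5, which bears an ethyl group and a double bond to C6, and C6 is bonded to C7. The step as drawn is `CC[C:5]1=[CH:6][CH2:7][C:8](=[O:2])[C@@H:3]1C>>CC/[C:5]([CH:6]=[CH2:7])=[CH:3]/C.[C-:8]#[O+:2]`. The step drawn here, read from left to right, is a cheletropic loss of carbon monoxide from a cyclic ketone to a diene. Two bonds break, C7-C8 and C3-C8, while C7-C6 and C5-C3 rise to double bonds and C6-C5 drops to a single bond.

From these structures the forecaster reasoned that the saddle point would have to stretch two carbon-carbon sigma bonds appreciably before any stabilisation from the diene was felt. It reasoned that the methyl group on C3 and the ethyl group on C5 would stabilise the developing alkene a little. The forecaster expected a barrier somewhat below that of the bare ring. The forecaster reasoned that two sigma bonds would be traded for one extra pi bond and the carbon-oxygen triple bond. It expected these terms nearly to cancel, leaving the step slightly uphill.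

Energies are given in electronic energy at ωB97M-V/def2-TZVP//B3LYP-D3(BJ)/def2-SVP in the gas phase, unless something else is named, and a barrier is counted from the reactant at its lowest located minimum. For the saddle point of this step, the calculation gives a barrier of 60.6 kcal/mol in electronic energy above the reactant at its lowest located minimum at ωB97M-V/def2-TZVP//B3LYP-D3(BJ)/def2-SVP in the gas phase. The blind forecast of 47.0 kcal/mol for the barrier in electronic energy above the reactant at its lowest located minimum at ωB97M-V/def2-TZVP//B3LYP-D3(BJ)/def2-SVP in the gas phase was 13.6 kcal/mol too low.

The same saddle point can be quoted in other kinds of energy. With the vibrational correction at its zero point, the step stands at a barrier of 57.8 kcal/mol in electronic energy with zero-point energy above the reactant at its lowest located minimum at ωB97M-V/def2-TZVP//B3LYP-D3(BJ)/def2-SVP in the gas phase. The enthalpy of activation is the difference in enthalpy between the saddle point and the reactant, with zero-point and thermal terms added to the electronic energy. Here the computed figure is a barrier of 58.4 kcal/mol in enthalpy above the reactant at its lowest located minimum at ωB97M-V/def2-TZVP//B3LYP-D3(BJ)/def2-SVP in the gas phase. The next quantity is a barrier of 57.0 kcal/mol in free energy (harmonic, 1 atm) above the reactant at its lowest located minimum at ωB97M-V/def2-TZVP//B3LYP-D3(BJ)/def2-SVP in the gas phase, and its counterpart for the other standard state is a barrier of 57.0 kcal/mol in free energy (harmonic, 1 M) above the reactant at its lowest located minimum at ωB97M-V/def2-TZVP//B3LYP-D3(BJ)/def2-SVP in the gas phase. Treating the low modes separately yields a barrier of 57.1 kcal/mol in free energy (low modes after Grimme, 1 atm) above the reactant at its lowest located minimum at ωB97M-V/def2-TZVP//B3LYP-D3(BJ)/def2-SVP in the gas phase. The corresponding standard-state counterpart is a barrier of 57.1 kcal/mol in free energy (low modes after Grimme, 1 M) above the reactant at its lowest located minimum at ωB97M-V/def2-TZVP//B3LYP-D3(BJ)/def2-SVP in the gas phase.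

The geometries can stay while the electronic method changes. On the geometries optimised at B3LYP-D3(BJ)/def2-SVP, the saddle point's and those of the minima on both sides, the barrier in electronic energy above the reactant at its lowest located minimum in the gas phase comes to 57.4 kcal/mol at B3LYP-D3(BJ)/def2-SVP, 56.2 kcal/mol at B3LYP/6-31G(d), 53.4 kcal/mol at B3LYP-D3(BJ)/def2-TZVP and 60.6 kcal/mol at ωB97M-V/def2-TZVP. Set against B3LYP-D3(BJ)/def2-SVP, B3LYP/6-31G(d)//B3LYP-D3(BJ)/def2-SVP lowers the barrier, counted from the reactant at its lowest located minimum, by 1.2 kcal/mol, both in electronic energy in the gas phase. In the same comparison, set against B3LYP-D3(BJ)/def2-SVP, B3LYP-D3(BJ)/def2-TZVP//B3LYP-D3(BJ)/def2-SVP lowers the barrier, counted from the reactant at its lowest located minimum, by 4.1 kcal/mol, both in electronic energy in the gas phase.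

Four continuum treatments come last. Going from the gas phase to a conductor-like polarizable continuum model of toluene at B3LYP-D3(BJ)/def2-SVP, in electronic energy, raises the barrier, counted from the reactant at its lowest located minimum, by 1.1 kcal/mol, and going from the gas phase to the SMD (solvation model based on density) continuum model of toluene at B3LYP-D3(BJ)/def2-SVP, in electronic energy, raises the barrier, counted from the reactant at its lowest located minimum, by 2.7 kcal/mol. Going from the gas phase to a conductor-like polarizable continuum model of acetonitrile at B3LYP-D3(BJ)/def2-SVP, in electronic energy, raises the barrier, counted from the reactant at its lowest located minimum, by 2.0 kcal/mol, and going from the gas phase to the SMD (solvation model based on density) continuum model of acetonitrile at B3LYP-D3(BJ)/def2-SVP, in electronic energy, raises the barrier, counted from the reactant at its lowest located minimum, by 3.5 kcal/mol.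

There remains where the step leads. The path ends at a reaction energy in electronic energy between the minima at the two ends of the path at ωB97M-V/def2-TZVP//B3LYP-D3(BJ)/def2-SVP in the gas phase that comes to 25.1 kcal/mol. The same two ends also yield a reaction energy in electronic energy between the minima at the two ends of the path at B3LYP-D3(BJ)/def2-SVP in the gas phase that comes to 29.0 kcal/mol. A third figure is a reaction energy in electronic energy between the separate, relaxed molecules of the two sides at ωB97M-V/def2-TZVP//B3LYP-D3(BJ)/def2-SVP in the gas phase that comes to 26.7 kcal/mol. The blind forecast of 4.0 kcal/mol for the reaction energy in electronic energy between the separate, relaxed molecules of the two sides at ωB97M-V/def2-TZVP//B3LYP-D3(BJ)/def2-SVP in the gas phase was 22.7 kcal/mol too low.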